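On the board we have the reactant side as drawn: a chain of an aldehyde group, a ketone carbonyl carbon and a cyano group bound to that carbonyl carbon through its own carbon. Here is the whole change with labels: `O=C[C:4](=O)[C:9]#[N:6]>>O=C[C:4](=O)[N+:6]#[C-:9]`. The cyano group ends up bound through nitrogen, an isocyano group with formal charges on its two atoms. C4-N6 forms and C4-C9 breaks, and the reacting atoms make a ring of three atoms at the transition state.

In the order reactant end of the path, transition state, product end, the bonds that change have these Wiberg orders (IAO basis, at B3LYP-D3(BJ)/def2-SVP): C4-N6 0.03, 0.42, 1.01; C4-C9 1.00, 0.46, 0.04; C9-N6 2.87, 2.46, 2.50.

C4-C9 is the bond from the ketone carbon to the cyano carbon, and C4-N6 is the new bond from that same ketone carbon to the nitrogen. For these two we see that among the bonds that form or break the one furthest along at the transition state is C4-C9, which breaks, at 56% of its change in bond order; the one least far along is C4-N6, which forms, at 39%. The synchronicity at the transition state is 0.82: it is counted only over the bonds that form or break (C4-N6 and C4-C9), not over those that only change their order, and 1 would mean that all of them have gone through the same share of their change in bond order. The transition state has a single imaginary frequency of 541i cm-1; of the stretching of the two forming and breaking bonds in that mode C4-N6 makes up the largest share, 53%.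

Again reactant end, transition state, product end of the path: the labelled atoms' IAO charges, at B3LYP-D3(BJ)/def2-SVP, in e: C9 0.09, -0.03, 0.03; C4 0.31, 0.40, 0.40; N6 -0.14, -0.21, -0.15.

C9 is the carbon of the cyano group, joined to the ketone carbon in the reactant and terminal in the isocyano group of the product. In the calculation, among the labelled atoms C9 has become more negative by 0.12 e on the way to the transition state, more than any other. Reactant end of the path, transition state, product end: in that order, the sum of the Wiberg orders of the changing bonds that end at one atom: C9 (C4-C9 and C9-N6): 3.87, 2.92, 2.54, the transition state's neither the lowest nor the highest of the three by as much as 0.10.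

For the passage of the cyano group from C9 to N6 on the ketone carbon C4, the calculation finds a barrier in electronic energy above the minimum at the reactant end of the path at ωB97M-V/def2-TZVP//B3LYP-D3(BJ)/def2-SVP in the gas phase that comes to 42.9 kcal/mol.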